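Question: how high is the barrier of the step `C[Se@@:6]([CH2:3][C:5](c1cccnc1)=[CH2:2])=[O:4]>>C[Se:6][O:4][CH2:2][C:5](c1cccnc1)=[CH2:3]` at each level of theory, when every level uses the same optimised structures?

C2-O4 is the new bond, and it forms at the terminal methylene carbon C2 of the alkene, while C3-Se6 breaks at the allylic carbon C3. Along the three-carbon chain, C2-C5 drops to a single bond and C5-C3 rises to a double bond. Se6-O4 drops to a single bond, and the oxygen stays on selenium, which keeps its methyl group. C5 carries the pyridine ring on both sides of the arrow. The step drawn here, read from left to right, is a [2,3]-sigmatropic rearrangement of an allylic sulfoxide or selenoxide (the Mislow-Evans type).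

At the saddle point the reacting atoms form a ring of five atoms. That saddle point and the minima on both sides were optimised at B3LYP-D3(BJ)/def2-SVP, and every other level is a single point on those structures. Two things are open. What does each further level do to the barrier? And how high is the barrier then at each level?

As the convention for what comes next, here the level is B3LYP-D3(BJ)/def2-SVP in the gas phase, energies are told in electronic energy and a barrier is measured from the reactant at its lowest located minimum, save where something else is named. Three single-point levels stand beside the geometry's own, and their shifts come ahead of the barriers. The series opens with B3LYP/def2-SVP. Set against B3LYP-D3(BJ)/def2-SVP, B3LYP/def2-SVP//B3LYP-D3(BJ)/def2-SVP moves the barrier, counted from the reactant at its lowest located minimum, by 0.9 kcal/mol: the two values count as about the same; both barriers are in electronic energy in the gas phase. A second functional enters with ωB97X-D/def2-SVP. Set against B3LYP-D3(BJ)/def2-SVP, ωB97X-D/def2-SVP//B3LYP-D3(BJ)/def2-SVP raises the barrier, counted from the reactant at its lowest located minimum, by 6.0 kcal/mol; both barriers are in electronic energy in the gas phase. The same functional with the other basis set is ωB97X-D/def2-TZVP. Set against B3LYP-D3(BJ)/def2-SVP, ωB97X-D/def2-TZVP//B3LYP-D3(BJ)/def2-SVP raises the barrier, counted from the reactant at its lowest located minimum, by 8.3 kcal/mol; both barriers are in electronic energy in the gas phase.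

Now the barriers themselves, in the same order of levels. To reach the saddle point, the reactant has to pass an 11.1 kcal/mol barrier at B3LYP-D3(BJ)/def2-SVP in the gas phase, in electronic energy, above the reactant at its lowest located minimum. Next stands a 12.0 kcal/mol barrier at B3LYP/def2-SVP//B3LYP-D3(BJ)/def2-SVP in the gas phase, in electronic energy, above the reactant at its lowest located minimum. The third entry is a 17.1 kcal/mol barrier at ωB97X-D/def2-SVP//B3LYP-D3(BJ)/def2-SVP in the gas phase, in electronic energy, above the reactant at its lowest located minimum. The series closes with a 19.4 kcal/mol barrier at ωB97X-D/def2-TZVP//B3LYP-D3(BJ)/def2-SVP in the gas phase, in electronic energy, above the reactant at its lowest located minimum.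

What remains is the balance between the two ends of the step, and the question of what each level makes of it. For the rearrangement from reactant to product, the calculation gives a reaction energy of -16.8 kcal/mol at B3LYP-D3(BJ)/def2-SVP in the gas phase, in electronic energy, between the reactant and the product, each at its lowest located minimum. Beside it stands a reaction energy of -17.4 kcal/mol at B3LYP/def2-SVP//B3LYP-D3(BJ)/def2-SVP in the gas phase, in electronic energy, between the reactant and the product, each at its lowest located minimum. The third entry here is a reaction energy of -18.0 kcal/mol at ωB97X-D/def2-SVP//B3LYP-D3(BJ)/def2-SVP in the gas phase, in electronic energy, between the reactant and the product, each at its lowest located minimum. The series ends with a reaction energy of -10.6 kcal/mol at ωB97X-D/def2-TZVP//B3LYP-D3(BJ)/def2-SVP in the gas phase, in electronic energy, between the reactant and the product, each at its lowest located minimum.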